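A: At the reactant end of the path we have a benzene ring with two substituents on neighbouring carbons, and the step as drawn reads `N#Cc1cccc[c:2]1[N+:7]#[C-:6]>>N#Cc1cccc[c:2]1[C:6]#[N:7]`.

B: Walk me through the left side. Which atoms matter?

A: Ring carbon C2 carries N7, and N7 is triple-bonded to the terminal atom C6. N7 bears a formal plus charge and C6 a formal minus charge. The neighbouring ring carbon carries a cyano group, and that group is drawn alike on both sides.

B: And the right side?

A: There C2 carries C6, N7 is the terminal atom, and the molecule has two cyano groups on neighbouring ring carbons and no formal charges. As drawn, from left to right, this step is a rearrangement of an isocyanide to a nitrile.

B: Which bonds must change?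

A: C2-C6 forms and C2-N7 breaks, one of each. C6 and N7 stay joined by a triple bond in both drawings, and the ring itself is drawn alike on both sides.

B: That leaves three things open: how high the path climbs, where its transition state lies, and where these two bonds stand along the way. What conventions do we read it in?

A: For everything that comes, energies are given in electronic energy at B3LYP-D3(BJ)/def2-SVP in the gas phase and a barrier is counted from the minimum at the reactant end of the path, unless something else is named. As for the bonds, bond orders are Wiberg bond orders in the IAO basis.

B: Then take C2-C6 and C2-N7 in the middle of the stretch in which they change. Where do they stand?

A: At 50% of the stretch of the path in which the bonds change, the electronic energy at B3LYP-D3(BJ)/def2-SVP in the gas phase is 40.7 kcal/mol above the minimum at the reactant end of the path, with C2-C6 at 1.73 Å (bond order 0.51), C2-N7 at 1.63 Å (0.64).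

B: How high is the barrier?

A: The climb comes out as a 42.3 kcal/mol barrier in electronic energy above the minimum at the reactant end of the path at B3LYP-D3(BJ)/def2-SVP in the gas phase, with a 37.3 kcal/mol barrier in electronic energy above the minimum at the reactant end of the path at ωB97M-V/def2-TZVP//B3LYP-D3(BJ)/def2-SVP in the gas phase beside it.

B: Where on the path does the transition state lie?

A: 62% of the stretch of the path in which the bonds change lies before the transition state. At the transition state the two forming and breaking bonds stand, on average, at 59% of their change in bond order; under 40% counts as early and over 60% as late, so it is central; the per cent of the stretch measures something else, the place on the way. The path runs in one stage.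

B: And on the far side of the transition state, where are C2-C6 and C2-N7?

A: At 75% of the stretch of the path in which the bonds change, the electronic energy at B3LYP-D3(BJ)/def2-SVP in the gas phase is 39.6 kcal/mol above the minimum at the reactant end of the path, with C2-C6 at 1.56 Å (bond order 0.84), C2-N7 at 1.93 Å (0.27). The path goes on beyond the point at 75% of that stretch: the energy there is still 58.2 kcal/mol above the minimum at the product end of the path. The calculation gives a reaction energy that comes to -18.6 kcal/mol in electronic energy between the minima at the two ends of the path at B3LYP-D3(BJ)/def2-SVP in the gas phase.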